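Student: When a paper quotes a barrier for this fragmentation, how far does the number move with the level of theory?

Tutor: Let us begin with the bonds. In `C[NH:4][CH:5]([OH:2])[C:9](=O)[CH:6]=[O:10]` the hydroxyl hydrogen H2 sits on O2, and O2 sits on C5, the carbon that also carries the nitrogen N4. C5 is joined to the ketone carbon C9, and C9 is joined to the aldehyde carbon C6, whose oxygen is O10. To reach `O=[C:9]=[CH:6][OH:10]` and `C[NH:4][CH:5]=[O:2]`, O2-H2 breaks and O10-H2 forms, so the hydrogen passes from one oxygen to the other. C9-C5 breaks, which cuts the molecule into two. The drawn structures show the remainder: C5-O2 rises to a double bond, C6-C9 rises to a double bond, and C6-O10 drops to a single bond.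

Count the atoms that take part: H2, O2, C5, C9, C6, O10. At the saddle point these reacting atoms form a ring of six atoms.

Now your question splits into several. How high is the climb at the level where the geometries were found? What does the same functional give when its dispersion term is left out? What do the two other functionals with their other basis set give?

One convention comes before any energy: unless something else is named, an energy here is an electronic energy at B3LYP-D3(BJ)/def2-SVP in the gas phase, and a barrier is counted from the minimum at the reactant end of the path.

For the saddle point and the minima on both sides of it, optimised there, the calculation gives a 30.8 kcal/mol barrier in electronic energy above the minimum at the reactant end of the path at B3LYP-D3(BJ)/def2-SVP in the gas phase. Between the two ends of the path it gives a reaction energy of -0.2 kcal/mol in electronic energy between the minima at the two ends of the path at B3LYP-D3(BJ)/def2-SVP in the gas phase.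

Every other level is a single point on those geometries. Leaving the dispersion term out, the calculation gives a 31.1 kcal/mol barrier in electronic energy above the minimum at the reactant end of the path at B3LYP/def2-SVP//B3LYP-D3(BJ)/def2-SVP in the gas phase. Put as a difference, at B3LYP-D3(BJ)/def2-SVP, in electronic energy, the D3(BJ) dispersion term moves the barrier, counted from the minimum at the reactant end of the path, by 0.3 kcal/mol, which counts as about the same.

Next functional, next basis set. The calculation gives a 35.8 kcal/mol barrier in electronic energy above the minimum at the reactant end of the path at M06-2X/def2-TZVP//B3LYP-D3(BJ)/def2-SVP in the gas phase, along with a reaction energy of 2.9 kcal/mol in electronic energy between the minima at the two ends of the path at M06-2X/def2-TZVP//B3LYP-D3(BJ)/def2-SVP in the gas phase. Against the geometry's own level, going from B3LYP-D3(BJ)/def2-SVP to M06-2X/def2-TZVP//B3LYP-D3(BJ)/def2-SVP, in electronic energy in the gas phase, raises the barrier, counted from the minimum at the reactant end of the path, by 5.1 kcal/mol.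

The remaining functional uses that same basis set. Here the calculation gives a 37.8 kcal/mol barrier in electronic energy above the minimum at the reactant end of the path at ωB97M-V/def2-TZVP//B3LYP-D3(BJ)/def2-SVP in the gas phase, along with a reaction energy of 3.6 kcal/mol in electronic energy between the minima at the two ends of the path at ωB97M-V/def2-TZVP//B3LYP-D3(BJ)/def2-SVP in the gas phase. Against the geometry's own level, going from B3LYP-D3(BJ)/def2-SVP to ωB97M-V/def2-TZVP//B3LYP-D3(BJ)/def2-SVP, in electronic energy in the gas phase, raises the barrier, counted from the minimum at the reactant end of the path, by 7.0 kcal/mol.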